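What do the drawn structures say before any energy is asked for? The alkene `C/[CH:2]=[CH:6]\Cl` carries a methyl group on C2 and a chlorine on C6, on one side of the double bond. The peracid `C[C:1](=[O:8])[O:4][OH:10]` has the hydroxyl oxygen O10 at its end, bonded to O4 and to H10, with the carbonyl oxygen O8 on C1. O10 must go over to the alkene: C2-O10 forms and C6-O10 forms, which closes a three-membered ring, while O10-O4 breaks. O10-H10 breaks and H10-O8 forms, so the other product is `CC(=O)O`, beside the epoxide `C[C@@H]1O[C@@H]1Cl`.

How high should the climb be? The forecaster reasoned that the methyl group would ease the attack on O10 somewhat. It reasoned that the chlorine would pull density out of the double bond and would outweigh the methyl group, so the barrier should lie above that of a plain alkyl alkene. For the reaction energy the forecaster argued that a weak oxygen-oxygen bond and a pi bond would be traded for strong bonds, and that the chlorine would take a little of the release away.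

A number needs its convention stated: unless something else is named, an energy here is an electronic energy at ωB97M-V/def2-TZVP on geometries from B3LYP-D3(BJ)/def2-SVP in the gas phase, and a barrier is counted from the separated molecules. For the saddle point the calculation gives a barrier of 26.2 kcal/mol in electronic energy above the separated molecules at ωB97M-V/def2-TZVP//B3LYP-D3(BJ)/def2-SVP in the gas phase. On that height, the blind forecast of 18.0 kcal/mol for the barrier in electronic energy above the separated molecules at ωB97M-V/def2-TZVP//B3LYP-D3(BJ)/def2-SVP in the gas phase came out 8.2 kcal/mol too low. Across the whole step it finds a reaction energy of -50.7 kcal/mol in electronic energy between the separate, relaxed molecules of the two sides at ωB97M-V/def2-TZVP//B3LYP-D3(BJ)/def2-SVP in the gas phase. The blind forecast of -53.0 kcal/mol for the reaction energy in electronic energy between the separate, relaxed molecules of the two sides at ωB97M-V/def2-TZVP//B3LYP-D3(BJ)/def2-SVP in the gas phase came out 2.3 kcal/mol too low.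

Which kind of energy is meant? As to zero-point energy, going from electronic energy to electronic energy with zero-point energy at B3LYP-D3(BJ)/def2-SVP in the gas phase moves the barrier, counted from the separated molecules, by 0.3 kcal/mol, which counts as about the same. With thermal terms added, going from electronic energy to enthalpy at B3LYP-D3(BJ)/def2-SVP in the gas phase moves the barrier, counted from the separated molecules, by 0.3 kcal/mol, which counts as about the same. The next kind is another matter: going from electronic energy to free energy (harmonic, 1 atm) at B3LYP-D3(BJ)/def2-SVP in the gas phase raises the barrier, counted from the separated molecules, by 10.7 kcal/mol. What if the low modes are treated after Grimme? Then going from electronic energy to free energy (low modes after Grimme, 1 atm) at B3LYP-D3(BJ)/def2-SVP in the gas phase raises the barrier, counted from the separated molecules, by 11.9 kcal/mol. One choice remains, the standard state, which is the agreed concentration of one mole per litre to which every species is referred in place of the pressure of an ideal gas. With both choices made, the computed value is a barrier of 36.2 kcal/mol in free energy (low modes after Grimme, 1 M) above the separated molecules at ωB97M-V/def2-TZVP//B3LYP-D3(BJ)/def2-SVP in the gas phase.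

From where is the count taken? The two partners can form a complex on the way to the saddle point, and that zero yields a barrier of 29.9 kcal/mol in electronic energy above the complex of the two partners at ωB97M-V/def2-TZVP//B3LYP-D3(BJ)/def2-SVP in the gas phase.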